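A forecaster could see the drawn reaction and the list of bonds that change, and could see no number from the calculation. The step is drawn as `Cl[C:7]1=[C:6](c2ccccn2)[CH2:5][C:8](=[O:2])[CH2:3]1>>[O+:2]#[C-:8].Cl[C:7](=[CH2:3])[C:6](c1ccccn1)=[CH2:5]`. As drawn, from left to right, this step is a cheletropic loss of carbon monoxide from a cyclic ketone to a diene. The reactant ring has five atoms: the carbonyl carbon C8, the two methylene carbons C3 and C5, and C6 and C7, which share the ring double bond. The chlorine sits on C7 and the pyridyl group on C6. C3-C8 and C5-C8 break, and C8 leaves with O2 as carbon monoxide. C3-C7 and C6-C5 rise to double bonds, and C7-C6 drops to a single bond. The drawing leaves three things open: the height of the barrier, the lengths of the breaking bonds at the transition state, and the look of that point.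

The forecaster reasoned that two strong carbon-carbon single bonds must loosen at once. It thought that the new conjugation of the diene and the triple bond of carbon monoxide would pay back part of that cost. The forecaster judged that substituents on C6 and C7 would do little at the reacting carbons. It expected the pyridyl group to extend the conjugation of the forming diene and the chloro group to add some polarisation; both should trim the barrier of the unsubstituted parent slightly.

The forecaster expected both breaking bonds to be stretched well beyond a single bond and still short of severed. It expected C5-C8 to stretch beyond C3-C8, since loosening next to the pyridyl-bearing C6 should gain from conjugation into the ring. It pictured the diene as partly formed and the transition state as central.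

What does the loss of carbon monoxide cost, then? Unless something else is named, an energy here is a free energy (harmonic, 1 M) at ωB97X-D/def2-SVP on geometries from B3LYP-D3(BJ)/def2-SVP in the gas phase, and a barrier is counted from the reactant at its lowest located minimum. The climb comes out as a 62.3 kcal/mol barrier in free energy (harmonic, 1 M) above the reactant at its lowest located minimum at ωB97X-D/def2-SVP//B3LYP-D3(BJ)/def2-SVP in the gas phase. The blind forecast of 48.0 kcal/mol for the barrier in free energy (harmonic, 1 M) above the reactant at its lowest located minimum at ωB97X-D/def2-SVP//B3LYP-D3(BJ)/def2-SVP in the gas phase lies 14.3 kcal/mol under the calculated value. And what separates the two ends of the step? The calculation places there a reaction energy of 24.5 kcal/mol in free energy (harmonic, 1 M) between the separate, relaxed molecules of the two sides at ωB97X-D/def2-SVP//B3LYP-D3(BJ)/def2-SVP in the gas phase.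

Next comes the geometry, and a sceptic wants each breaking bond on its own. By bond order is meant the Wiberg bond order in the IAO basis, by charge the IAO charge, at B3LYP-D3(BJ)/def2-SVP. The optimised reactant has C3-C8 measuring 1.53 Å at the reactant end of the path, and the saddle point has C3-C8 measuring 2.22 Å at the transition state. The forecast of 2.15 Å for C3-C8 is 0.07 Å shorter than the calculated value and counts as a hit. The other breaking bond shows C5-C8 measuring 1.52 Å at the reactant end of the path, and at the saddle point C5-C8 measuring 2.06 Å at the transition state. The forecast of 2.25 Å for C5-C8 is 0.19 Å longer than the calculated value. Set side by side, C5-C8 at the transition state, 2.06 Å, is shorter than C3-C8, 2.22 Å. The forecast that C5-C8 would stretch beyond C3-C8 does not hold.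

Lengths alone leave open how far the electrons have moved, so the bond orders have to be asked as well. The two breaking bonds carry a C3-C8 bond order of 0.35 at the transition state and a C5-C8 bond order of 0.44. The departing fragment has a C8-O2 bond order of 2.28. Along the carbon chain of the diene stand a C3-C7 bond order of 1.46, a C6-C5 bond order of 1.37 and a C7-C6 bond order of 1.33. What happens at the departing carbon itself? The path opens with a charge of 0.39 e on C8 at the reactant end of the path and then reaches a charge of 0.21 e on C8 at the transition state.

How much of the way has been covered at this point? C3-C8 has covered 64% of the way to its product bond order, and C5-C8 has covered 55% of the way to its product bond order. The two breaking bonds have made 60% of their change in bond order on average. The saddle point has a synchronicity of 0.93 at the transition state, and along the path the bonds change in one stage. On the look of that point, the blind forecast that the transition state would be central holds: the transition state is central. On the same geometries the more reliable ωB97M-V/def2-TZVP puts this step's barrier 7.2 kcal/mol lower than ωB97X-D/def2-SVP does. ωB97M-V/def2-TZVP also gives this step a reaction energy of +14.3 kcal/mol in free energy.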